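Notes on one step, to reread later: `FC(F)(F)O[C:1]1=[C:8](Cl)[CH2:2][N:5]=[N:7][CH2:3]1>>FC(F)(F)O[C:1]([C:8](Cl)=[CH2:2])=[CH2:3].[N:5]#[N:7]`.

The forecaster thought that the very strong triple bond of the leaving dinitrogen should be the driving force here, and it expected a strongly exergonic step.

The step drawn here, read from left to right, is a retro-Diels-Alder loss of dinitrogen from a 3,6-dihydropyridazine to a diene.

Now a plain reading of the left side as drawn. The ring has six members, four carbons and two nitrogens. The two nitrogens sit next to each other and share a double bond. N5 is attached to C2 and N7 is attached to C3, and both of these carbons are methylene carbons. C1 and C8 share the ring's carbon-carbon double bond. C1 bears the trifluoromethoxy group through its oxygen, and C8 bears the chlorine. Neither group stands on C2 or C3.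

The right side holds an open chain of four carbons, C3, C1, C8 and C2, plus free dinitrogen. Reading across the arrow, two bonds break, C2-N5 and C3-N7. C2-C8 rises to a double bond, and C1-C3 rises to a double bond as well. C8-C1 drops to a single bond. N7-N5 rises to a triple bond.

The forecaster reasoned that the transition state should come early because the step should be highly exergonic and the leaving group is a very stable small molecule. It pictured C2-N5 and C3-N7 stretched beyond their resting length and not yet ruptured. The nitrogen-nitrogen bond would be only partway to a triple bond at that point. The forecaster judged that neither substituent could strongly favour one breaking bond over the other. Both stretched distances should therefore lie close to each other. The forecaster argued that the trifluoromethoxy group and the chlorine should stabilize the forming diene somewhat. It expected them to lower the barrier slightly against a bare ring. The forecaster concluded with one figure for the free energy of activation, drawn from how nitrogen loss from this ring type should run.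

Now the calculation, geometry to begin with. The search ends at a structure with a single imaginary frequency of 527i cm-1. In that mode, C2-N5 makes up 49% of the stretching of the two breaking bonds in the imaginary mode, and C3-N7 makes up 51% of the stretching of the two breaking bonds in the imaginary mode.

What do the two breaking bonds look like? The optimised structures give a C2-N5 distance of 1.50 Å at the reactant end of the path and a C2-N5 distance of 1.83 Å at the transition state. The forecast of 2.12 Å for C2-N5 was 0.29 Å too long. For the partner bond on the other side of the ring, the path has a C3-N7 distance of 1.50 Å at the reactant end of the path and a C3-N7 distance of 1.84 Å at the transition state. The forecast of 2.18 Å for C3-N7 was 0.34 Å too long.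

A note on terms before going on: by bond order is meant the Wiberg bond order in the IAO basis, by charge the IAO charge, at B3LYP-D3(BJ)/def2-SVP.

Charges come next, atom by atom. C2 carries a charge of -0.19 e on C2 at the reactant end of the path and then a charge of -0.22 e on C2 at the transition state. The other methylene carbon, C3, carries a charge of -0.20 e on C3 at the reactant end of the path and then a charge of -0.24 e on C3 at the transition state. Among the nitrogens, N7 has a charge of -0.08 e on N7 at the reactant end of the path and then a charge of -0.05 e on N7 at the transition state. N5 has a charge of -0.09 e on N5 at the reactant end of the path and then a charge of -0.05 e on N5 at the transition state.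

How far have the bonds come? The breaking pair shows C2-N5 with a bond order of 0.59 and C3-N7 with a bond order of 0.58. Along the carbon chain the calculation has C2-C8 with a bond order of 1.27, C1-C3 with a bond order of 1.27 and C8-C1 with a bond order of 1.46. The nitrogen pair shows N7-N5 with a bond order of 2.37. C2-N5 stands at 39% of its change in bond order, and C3-N7 stands at 40% of its change in bond order. On average the two breaking bonds stand at 39% of their change in bond order. C3-N7 and C2-N5 are about equally far along at the transition state. Along the path the bonds change in one stage.

Where on the path does that place the saddle point? The blind forecast that the transition state would be early holds: this is an early transition state.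

Energies from here on, with one convention: barriers are counted from the minimum at the reactant end of the path; unless something else is named they are given in free energy (low modes after Grimme, 1 M), in the gas phase, at ωB97X-D/def2-TZVP//B3LYP-D3(BJ)/def2-SVP.

The overall step comes out with a reaction energy of -41.2 kcal/mol in free energy (low modes after Grimme, 1 M) between the minima at the two ends of the path at ωB97X-D/def2-TZVP//B3LYP-D3(BJ)/def2-SVP in the gas phase.

And how high is the climb itself? With the saddle point and the minima on both sides kept as optimised at B3LYP-D3(BJ)/def2-SVP, the barrier in free energy (low modes after Grimme, 1 M) above the minimum at the reactant end of the path in the gas phase comes to 8.3 kcal/mol at B3LYP-D3(BJ)/def2-SVP, 6.4 kcal/mol at B3LYP-D3(BJ)/def2-TZVP, 10.6 kcal/mol at M06-2X/6-31G(d), 10.7 kcal/mol at ωB97M-V/def2-TZVP and 11.8 kcal/mol at ωB97X-D/def2-TZVP. The blind forecast of 29.0 kcal/mol for the barrier in free energy (low modes after Grimme, 1 M) above the minimum at the reactant end of the path at ωB97X-D/def2-TZVP//B3LYP-D3(BJ)/def2-SVP in the gas phase was 17.2 kcal/mol too high.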